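The forecaster could see the drawn structures, the list of bonds that change, and the level and medium of the calculation; it could see no energy, no length and no bond order. The reactant `C=N[CH:5]1[O:6][CH:2](C)[O:1]1` holds a ring of four atoms in which C5 and C2 alternate with O1 and O6. C5 carries the nitrogen of the methyleneimine group, and C2 carries a methyl group. In the step C5-O6 breaks and C2-O1 breaks, while C5-O1 rises to a double bond and C2-O6 rises to a double bond. The ring thereby divides into `C=NC=O` and `CC=O`.

The forecaster reasoned that a fully synchronous opening of such a ring would be electronically disfavoured, so that one bond should be stretched further than the other at the saddle point. It reasoned that positive character on C5 would be shared by the lone pairs of O1 and of the nitrogen. A cation at C2 would, in the forecaster's view, have only one oxygen and a methyl group for support. The forecaster concluded that C5-O6 should be the long bond and that C2-O1 should still be the tighter one. For the barrier, the forecaster argued that the ring should ease the cleavage, that cutting a carbon-oxygen sigma bond along a disfavoured path would remain costly, and that help from the nitrogen should bring the cost down somewhat. With one bond long, the other largely kept and the carbonyl groups only partly made, the forecaster expected a saddle point midway along the path.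

The geometry comes before the energy. In the optimised reactant the ring has C5-O6 at 1.43 Å at the reactant end of the path and C2-O1 at 1.43 Å. The saddle point, whose reacting atoms form a ring of four atoms, shows C5-O6 at 1.94 Å at the transition state. On this distance, the forecast of 2.05 Å for C5-O6 was 0.11 Å too long, which counts as a hit. The other breaking bond appears as C2-O1 at 1.75 Å. The forecast of 1.70 Å for C2-O1 was 0.05 Å too short, which counts as a hit.

How much bonding is left at these distances? Here by bond order is meant the Wiberg bond order in the IAO basis, by charge the IAO charge. The calculation finds a bond order of 0.32 for C5-O6 at the transition state and a bond order of 0.49 for C2-O1, beside a bond order of 1.26 for C5-O1 and a bond order of 1.28 for C2-O6. Counted as progress, on average the two breaking bonds stand at 56% of their change in bond order. As to where the saddle point lies on the path, the blind forecast that the transition state would be central holds: the saddle point is central.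

The height of that point remains. For what follows, energies are given in electronic energy at B3LYP-D3(BJ)/def2-SVP in the gas phase, unless something else is named, and a barrier is counted from the minimum at the reactant end of the path. The opening of the ring costs a barrier in electronic energy above the minimum at the reactant end of the path at B3LYP-D3(BJ)/def2-SVP in the gas phase that comes to 29.8 kcal/mol. Against this value, the blind forecast of 37.0 kcal/mol for the barrier in electronic energy above the minimum at the reactant end of the path at B3LYP-D3(BJ)/def2-SVP in the gas phase was 7.2 kcal/mol too high.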